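The forecaster thought first of what the product would gain over the two reactants. The reaction it looked at is `[H]/[O+:2]=[C-:3]\[OH:6].C=[C:8]=[C:9](C)C>>C=[C:8]([C:3](=[O:6])[OH:2])[CH:9](C)C`. On one side stand the carbene `[H]/[O+:2]=[C-:3]\[OH:6]`, with two hydroxyl groups on C3, and the allene `C=[C:8]=[C:9](C)C`, whose carbon C9 bears two methyl groups. On the other side stands one molecule, `C=C(C(=O)O)C(C)C`.

Which bonds differ between the two sides? C3-C8 forms and C9-H6 forms, while O6-H6 breaks. In the drawn structures C9-C8 and O2-C3 drop to single bonds, and C3-O6 rises to a double bond. The reacting atoms C3, O6, H6, C9 and C8 make a ring of five atoms at the transition state.

How would the energy run? The forecaster reasoned that the product would gain a strong carbonyl group and conjugation. It reasoned also that the carbene and the cumulated double bonds would both be gone. The step was therefore expected to be very strongly downhill, and the forecaster argued that this should give a transition state resembling the reactants.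

What should set the height of the barrier? The forecaster pictured the carbene as a nucleophile stabilised by donation from its two oxygen atoms. It reasoned that the allene would be made richer in electrons by its methyl groups, so that attack at the central carbon should get scant help. The forecaster thought that the same methyl groups would support positive character on the carbon that takes up the proton-like hydrogen. It expected the central carbon to be easy to reach. The forecaster argued that the five-membered arrangement would be awkward for moving a hydrogen and that the allene would have to bend. It expected attraction between the partners to take something off again. From all this the forecaster concluded that the barrier should be small.

And the geometry? The forecaster expected the new carbon-carbon contact to be long at the transition state. It expected the oxygen-hydrogen bond to be stretched only moderately beyond its normal value. The forecaster judged that both changes would be slight, and it concluded that the transition state should be early.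

Bond orders (Wiberg, IAO basis) and IAO charges are ours, at B3LYP-D3(BJ)/def2-SVP on the geometries of the RGD1 data set. The saddle point and the energies are that set's own: electronic energies at B3LYP-D3/TZVP in the gas phase, each side as the set optimised it, each molecule on its own. The set assigned the saddle point to this reaction with a trained classifier, and it reports no path followed from it at a DFT level.

How long is the new carbon-carbon contact? The optimised saddle point has C3-C8 at 2.26 Å at the transition state, and the forecast of 2.05 Å for C3-C8 came out 0.21 Å too short.

How stretched is the bond that gives up its hydrogen? The same structure shows O6-H6 at 1.14 Å. On this length, the forecast of 1.10 Å for O6-H6 came out 0.04 Å too short, which counts as a hit. The hydrogen's new partner is found with C9-H6 at 1.52 Å.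

What do the bond orders say of the ring? For the two forming bonds, the bond order of C3-C8 at the transition state, 0.30, and that of C9-H6, 0.27, are about the same. The breaking bond appears as O6-H6 with a bond order of 0.53 at the transition state. The allene bond inside the ring appears as C9-C8 with a bond order of 1.46.

How far has each bond come? In shares of the whole change, C3-C8 stands at 30% of its change in bond order, and C9-H6 stands at 30% of its change in bond order. For the third bond, O6-H6 stands at 36% of its change in bond order. On average the three forming and breaking bonds stand at 32% of their change in bond order, and the calculation assigns a synchronicity of 0.94 at the transition state. The blind forecast that the transition state would be early holds: this is an early transition state.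

What of the energies? Between the two sides the calculation finds a -87.8 kcal/mol reaction energy. The way back meets a reverse barrier of 95.0 kcal/mol above the product. In the forward direction the saddle point stands at a barrier of 7.2 kcal/mol above the separate reactants; the blind forecast of 10.0 kcal/mol for the barrier came out 2.8 kcal/mol too high. A second calculation, at the more reliable ωB97M-V/def2-TZVP//B3LYP-D3(BJ)/def2-SVP and with each molecule at its lowest located minimum, gives this step a forward barrier of 16.9 kcal/mol.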